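`c1cc(ccc1Cl)-n1c[c:1]([c:7]([n:3]1)-[c:9]1[cH:5]ccc[c:6]1[Cl:8])[CH2:2]CC(=O)NS(C)(=O)=O`

I start with the rings. The core is a pyrazole, a five-membered ring with two adjacent nitrogens. One nitrogen holds a para-chlorophenyl ring. A second benzene ring, with a single chlorine, hangs on C7 by a single bond. C1 holds a chain of two methylene carbons leading to a carbonyl, and the amide nitrogen beyond it carries a methanesulfonyl group. Here is the whole molecule: `c1cc(ccc1Cl)-n1c[c:1]([c:7]([n:3]1)-[c:9]1[cH:5]ccc[c:6]1[Cl:8])[CH2:2]CC(=O)NS(C)(=O)=O`. The moving part is C7-C9. Both atoms of that bond are ring carbons. In the pyrazole, C7 lies between N3 and C1. In the benzene ring, C9 lies between C5 and C6. What happens here is a turn about the bond that joins two aromatic rings, through the flat form. Next to the axis, C6 bears a chlorine, C5 bears a hydrogen, C1 bears a methylene carbon and N3 is bare. Behind geometries and energies stands a neural network potential named OrbMol v2.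

The forecaster had the drawing and the motion, and nothing else. In the flat form it placed the chlorine beside N3, where there was little bulk, yet the lone pairs of chlorine and nitrogen repelled each other across a somewhat tight contact. On the other side it saw H5 pushing against the methylene on C1, including H2, a real but moderate clash. It judged that clash eased, because the exterior angles of a five-membered ring splay substituents apart, the chain could turn its methylene hydrogens to straddle the ring plane, and bond angles could open a little. Conjugation between the rings, it reckoned, paid back a little energy in the flat form. It therefore placed the barrier well below that of a crowded biaryl of two benzene rings with several ortho groups, and clearly above that of an unhindered phenylpyrazole. For the starting minimum it pictured a strong twist, with the chlorine and the alkyl neighbour both leaving the plane and weak conjugation resisting a fully perpendicular arrangement.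

Now I follow the path itself. I want the shape first, then the energy. At the top of the barrier C1 faces C5 and N3 faces C6. The twist about C7-C9 passes from about 80° in the starting form to 5° at the top of the barrier and to about 65° in the final form. The torsion C1-C7-C9-C6 is -175° at the top of the barrier. The passage with C1 facing C6 was not computed. Next I take the contacts, one edge at a time. Where C1 passes C5, H2···H5 closes to 1.94 Å at the top of the barrier. Where N3 passes C6, the nearest approach is N3···Cl8 at 2.87 Å. Then I check the frame of the molecule. C7-C9 stays at 1.48 Å throughout. The angle C7-C9-C5 runs from 120° in the starting form to 119° at the top of the barrier and to 119° in the final form. How large is the barrier? The zero is the starting form, with gas-phase electronic energy. I read a climb of 6.3 kcal/mol to the saddle point. The path started from one initial conformer. I turn to the balance of the whole path. The end minus the start is 0.2 kcal/mol, too little to call one the lower. The potential was trained to match ωB97M-V/def2-TZVPD. Now I hold the forecast against these numbers. The forecast of 5.0 kcal/mol for the barrier was 1.3 kcal/mol too low. On the twist at the start the forecaster gave 60°, which is about 20° too narrow.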